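`Cl[c:3]1o[cH:7][cH:1][cH:4]1.C[N:2]=[O:5]>>C[N:2]1[C@@H:7]2O[C@@:3](Cl)([CH:4]=[CH:1]2)[O:5]1`

`CC[c:3]1o[cH:7][cH:1][cH:4]1.C[N:2]=[O:5]>>CC[C@:3]12O[C@H:7]([CH:1]=[CH:4]1)[N:2](C)[O:5]2`

Each of the two reactions drawn here, read from left to right, is a hetero-Diels-Alder reaction of a diene with a heterodienophile.

Single change between the two: the group on C3 of the furan ring, a chlorine atom in the chloro member and an ethyl group in the ethyl member. Everything else is drawn alike. In both, the furan is the diene, its four carbons running C3, C4, C1, C7, with the ring oxygen linking C3 and C7. The partner in both is nitrosomethane: a methyl group on N2, and a double bond from N2 to O5, which is the heterodienophile. Two bonds form, C7-N2 and C3-O5, and no bond breaks. Inside the diene, C1-C4 rises to a double bond, while C7-C1 and C4-C3 each drop to a single bond. N2-O5 drops to a single bond too. Note the position of the changed group: it sits directly on C3, an atom that gains a bond, whereas C7 carries a hydrogen. The products are bicyclic, with C3 and C7 as bridgeheads. Three bridges join them: the ring oxygen, the two-carbon unit C4 and C1, and the O5 and N2 pair. In each product C3 still holds the member's group, now beside the ring oxygen, O5 and C4.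

The two barriers have one kind of zero: the separated molecules; which barrier is the lower is said only for gaps over 1.0 kcal/mol; one set of geometries, from the gas phase, serves both media; the numbers compared are electronic energies at B3LYP-D3(BJ)/def2-SVP.

In the gas phase, the chloro member has a barrier of 13.0 kcal/mol and the ethyl member one of 11.1 kcal/mol: the ethyl member has the lower one, by 1.9 kcal/mol.

The chloro member's barrier stands at 12.6 kcal/mol and the ethyl member's at 10.8 kcal/mol in a conductor-like polarizable continuum model of toluene; the ethyl member's is the lower by 1.8 kcal/mol.

With the change of medium the chloro member's barrier moves by -0.4 kcal/mol and the ethyl member's by -0.3 kcal/mol; the gap, the ethyl member's barrier less the chloro member's, goes from -1.9 kcal/mol to -1.8 kcal/mol: a move of 0.1 kcal/mol.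

Among 507 counted pairs that 515 reactions of the class form, a single barrier moves by a median of 0.5 kcal/mol, the gap of a pair by a median of 0.3 kcal/mol, signs left aside; eight of ten gaps keep within 0.7 kcal/mol; where the gap is called in the gas phase, in 355 pairs, the order holds in the conductor-like model of toluene in 337, turns in none and is too close to call in 18; this pair is one of those counted.

Turning to a further pair of the class, the gap in the gas phase carries over to the conductor-like model of toluene as it is, within 0.7 kcal/mol in eight cases of ten; the barriers themselves move somewhat further: 0.5 kcal/mol in the median against 0.3 kcal/mol, less than twice as far; these numbers leave aside how near the continuum model comes to the truth.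

This pair's gap moves by 0.1 kcal/mol, within the 0.7 kcal/mol that eight of ten keep; and the order stands: the lower barrier is the ethyl member's in the gas phase and in the conductor-like model of toluene.

How often such an estimate holds was counted on some computed cases of the class; for further cases it may hold less often.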